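`CCc1sc(-c2cc[nH]n2)c2c1[C:8](=[O:7])CC(C)(C)C2.[FeH2:9]<-1<-2(<-[C-]#[O+])<-[NH:5](CC[P:4]1(C(C)C)C(C)C)CC[P:3]2(C(C)C)C(C)C`

On both sides of the step H9a stays on Fe9, H5 stays on N5, and the thiophene and pyrazole rings of the ketone stay whole. The ring fused to the thiophene also keeps its gem-dimethyl carbon. The partners are this ketone and an iron dihydride: `CCc1sc(-c2cc[nH]n2)c2c1[C:8](=[O:7])CC(C)(C)C2.[FeH2:9]<-1<-2(<-[C-]#[O+])<-[NH:5](CC[P:4]1(C(C)C)C(C)C)CC[P:3]2(C(C)C)C(C)C>>CCc1sc(-c2cc[nH]n2)c2c1[C@H:8]([O-:7])CC(C)(C)C2.[FeH+:9]<-1<-2(<-[C-]#[O+])<-[NH:5](CC[P:4]2(C(C)C)C(C)C)CC[P:3]1(C(C)C)C(C)C`. The step is the shift of a hydride from a pincer complex of iron to a carbonyl group, as far as the ion pair. By the drawing, C8-H9b forms, and Fe9-H9b breaks. OrbMol v2 (a neural network potential) gave the geometries and energies. In the starting complex Fe9 bears carbon monoxide and an amine pincer with two diisopropylphosphino arms. At the start the two molecules form one complex.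

The forecaster had the drawing, the kind of step, the method and a note on the starting form, but no number. The forecaster judged H9b unusually ready to leave, with H9a opposite it weakening the bond across from it, and it reasoned that the electron-rich phosphino arms and the amine kept the metal rich despite the pull of the carbon monoxide. It expected C8 to be a less eager acceptor, a ring ketone whose carbonyl was conjugated with the electron-rich thiophene, while the remote gem-dimethyl group added only a mild cost. It reasoned that H5 would hydrogen-bond to O7 as charge built, in a concerted-looking outer-sphere approach with H5 staying on N5. It judged charge separation costly in the gas phase, but expected the strong hydrogen bond from H5 to O7 to keep the ion pair tight, and it also credited the cation with relief at H9a, which no longer competed with a hydride opposite it. The forecaster expected the transition state to be somewhat late in charge yet early in geometry, with the metal-hydrogen bond only modestly stretched and the forming carbon-hydrogen bond still long.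

The calculation begins with the hydrogen in transit. At the saddle point C8-H9b measures 1.57 Å, and the guess for C8-H9b at the saddle, 1.68 Å, came out 0.11 Å too long. Fe9-H9b measures 1.67 Å at the saddle, and the guess for Fe9-H9b at the saddle, 1.64 Å, came out 0.03 Å too short. The second contact joins the ketone oxygen to the amine hydrogen. At the transition state O7···H5 stands at 1.82 Å, while N5-H5 is 1.03 Å at the transition state. O7-C8 is 1.26 Å at the saddle. At the transition state Fe9-H9a comes to 1.53 Å. Fe9-P4 is 2.22 Å at the transition state, and Fe9-P3 stands at 2.24 Å at the saddle point. No bond lengths are given for the start and the end, as too few were checked. The complex was computed as a singlet at all three points. OrbMol v2 imitates ωB97M-V/def2-TZVPD; a small network trained at this level on like steps corrected the electronic energies. Zero-point energy is missing from the electronic energies, while a hydrogen moves in this step. The measure is gas-phase electronic energy, from the starting form. The calculation puts a 16.3 kcal/mol barrier on this step. Just one starting conformer and arrangement of the partners was followed. On the barrier the forecaster named 12.0 kcal/mol, which is 4.3 kcal/mol too low. The step ends 13.6 kcal/mol above its start, and the guess for end minus start, 4.0 kcal/mol, came out 9.6 kcal/mol too low. The step ends at an ion pair, in which O7 is held by H5 on N5. It is not drawn, but at the end H9b is still held by Fe9 as well. The ion pair faces 2.7 kcal/mol for the reverse step. One barrier of the step, forward or back, lies near the error of the method.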